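`C[C:6](=[O:1])[C:8](O)(O)[C:2](C)=O`

Two hydroxyl groups sit on C8 of the reactant, a geminal diol, and an acetyl group stands on each side of C8, with C6 and C2 as the two carbonyl carbons: `C[C:6](=[O:1])[C:8](O)(O)[C:2](C)=O>>C[C:6]([O:1][C:2](C)=O)=[C:8](O)O`. Sorted by what happens to the bonds, this step stands with steps that start from one molecule, from two public data sets, recomputed at one level, in which likewise a carbon-oxygen bond forms, a carbon-carbon bond breaks, a carbon-carbon single bond becomes a double bond and a carbon-oxygen double bond becomes a single bond. Membership goes by the changing bonds and by which of them share an atom, not by what else the molecule bears; the largest member has 10 non-hydrogen atoms. The oxygen that reacts is O1, the carbonyl oxygen on C6, and the carbon it bonds to is C2, the carbonyl carbon of the other acetyl group. None of the four reacting atoms bears a hydrogen. C2-O1 forms and C8-C2 breaks, which transfers that acetyl group from carbon to oxygen. C8-C6 rises to a double bond, and C6-O1 drops to a single bond. At the saddle point the reacting atoms C2, O1, C6 and C8 form a ring of four atoms. The product is an enol ester of acetic acid: O1 links C6 to the carbonyl carbon C2 in a new ester group, C6 bears a methyl group and O1, and C8, at the other end of the new carbon-carbon double bond, bears the two hydroxyl groups. Both barriers count from the minimum at the reactant end of the path, at B3LYP-D3(BJ)/def2-SVP in the gas phase, with geometries and harmonic frequencies of that level; in this class one molecule passes through the saddle point. Zero-point energy is what a molecule's vibrations keep at absolute zero; a barrier takes in its change from starting point to saddle point. In electronic energy the barrier is 49.4 kcal/mol, with zero-point energy 48.2 kcal/mol: this step's correction comes to -1.2 kcal/mol. The class is counted over 244 steps: their median correction is -2.4 kcal/mol, and four in five of them fall between -3.3 kcal/mol and -1.3 kcal/mol; the step told here lies over that range. With only the electronic barrier of a further step in hand: take off 2.4 kcal/mol, keep 1.1 kcal/mol as margin; at least four of five counted steps lay inside. For this step the median correction gives 47.0 kcal/mol, the computed barrier 48.2 kcal/mol: a gap of 1.2 kcal/mol, outside the margin.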